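`C[CH:5](C)[NH:7][CH2:2][C:9](N)=O`

Two methyl groups and one hydrogen, H5, sit on C5 in the reactant of `C[CH:5](C)[NH:7][CH2:2][C:9](N)=O>>C[C-:5](C)[NH+:7]=[CH2:2].N[CH:9]=O`, and the fourth bond of C5 goes to the amine nitrogen N7. N7 carries a hydrogen of its own and links C5 to the methylene carbon C2. C2 is bonded in turn to C9, the carbonyl carbon of a primary amide group, and C9 bears the carbonyl oxygen and an amino group. The reactant `CC(C)NCC(N)=O` is one open-chain molecule, an amine and a primary amide at once, and no ring is drawn on either side of the reaction. Steps of two public data sets, computed anew, with the same pattern of forming, breaking and order-changing bonds between the same elements make up its class.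

In this step two bonds break and one forms. C2-C9 breaks, and this divides the chain into two molecules. C5-H5 breaks in the same step, and C9-H5 forms, so H5 passes from one carbon to another. In the reactant these two carbons stand three bonds apart, along the chain through N7 and C2. The methyl groups on C5, the amino group and the carbonyl oxygen on C9, and the hydrogen on N7 are untouched as drawn.

One product, `[CH2:2]=[NH+:7][C-:5](C)C`, has C2 as a methylene end doubly bonded to N7, which bears a formal positive charge. C5 now bears a formal negative charge and has only its two methyl groups beside N7. The other product, `N[CH:9]=O`, is formamide, in which C9 bears the former H5 where C2 stood.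

Gas phase, electronic energies, barriers from the minimum at the reactant end of the path; the geometries come from B3LYP-D3(BJ)/def2-SVP. This step's barrier is 71.4 kcal/mol at M06-2X/def2-TZVP and 71.9 kcal/mol at ωB97M-V/def2-TZVP: it moves by +0.5 kcal/mol. The 48 steps of its class computed alike show +0.3 kcal/mol in the median for that change, eight of ten between -0.4 kcal/mol and +1.1 kcal/mol: this step lies inside that span. Between M06-2X/def2-TZVP and ωB97M-V/def2-TZVP the class's median move is small, +0.3 kcal/mol: on a next step of this class computed alike it is the allowance that counts: 0.8 kcal/mol around the barrier at M06-2X/def2-TZVP with the median added, as in eight of ten or more of these steps. For this step the sum is 71.7 kcal/mol and the barrier at ωB97M-V/def2-TZVP 71.9 kcal/mol: 0.2 kcal/mol apart, within the allowance; without the median added the miss is 0.5 kcal/mol; this step is itself among the 48 steps counted.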